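`CO[B:2](OC)[C@@H:4]1[CH:7]=[CH:3][CH:5]=[C:6]1CC#N>>CO[B:2](OC)[C@H:7]1[CH:4]=[C:6](CC#N)[CH:5]=[CH:3]1`

`CO[B:2](OC)[C@H:4]1[CH:7]=[CH:3][CH:5]=[C:6]1c1ccncc1>>CO[B:2](OC)[C@@H:7]1[CH:4]=[C:6](c2ccncc2)[CH:5]=[CH:3]1`

Each of the two reactions drawn here, read from left to right, is a [1,5]-sigmatropic shift of a boryl group around a cyclopentadiene ring.

The two reactants differ at a single position: the group on C6 is a cyanomethyl group in the cyanomethyl member and a 4-pyridyl group in the 4-pyridyl member. In the cyanomethyl member, a methylene carbon joins C6 to a cyano group. In the 4-pyridyl member, C6 carries a six-membered ring with one nitrogen, attached through the ring carbon opposite that nitrogen. The ring atoms are connected alike in both reactants. Each has a five-membered carbon ring of C4, C7, C3, C5 and C6, with C7-C3 and C5-C6 drawn as double bonds. C4 is the saturated ring carbon: it bears one hydrogen and the boron atom B2, and B2 carries two methoxy groups.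

In both reactions the B2-C4 bond breaks and the B2-C7 bond forms, with C7 a ring neighbour of C4. As drawn, C4-C6 and C3-C5 each rises to a double bond, while C7-C3 and C5-C6 each drops to a single bond. The varied group remains on C6, an atom that neither gains nor loses a bond to boron. C6 is a direct ring neighbour of C4, the atom that loses B2, and C4 stands between C6 and C7, the atom that gains B2. Each product is an isomer of its reactant: C7 is now the saturated ring carbon, bearing one hydrogen and the boryl group, and C6 is doubly bonded to C4.

The two barriers have the same kind of zero: the reactant at its lowest located minimum; the geometries come from the gas phase for both media; a gap is called only where it is larger than 1.0 kcal/mol; the kind of energy and the level stay the same throughout: electronic energy, at B3LYP-D3(BJ)/def2-SVP.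

In the gas phase one finds a barrier of 16.0 kcal/mol for the cyanomethyl member and of 14.8 kcal/mol for the 4-pyridyl member, a gap of 1.2 kcal/mol with the 4-pyridyl member as the lower.

In a conductor-like polarizable continuum model of toluene, the cyanomethyl member has a barrier of 15.1 kcal/mol and the 4-pyridyl member one of 14.8 kcal/mol, a gap of 0.3 kcal/mol: too close to call.

The cyanomethyl member's barrier moves by -0.9 kcal/mol from the gas phase to the conductor-like model of toluene, the 4-pyridyl member's by 0.0 kcal/mol: the gap (the 4-pyridyl member's barrier less the cyanomethyl member's) goes from -1.2 kcal/mol to -0.3 kcal/mol and so moves by 0.9 kcal/mol.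

Among 71 counted pairs that 53 reactions of the class form, 0.1 kcal/mol is the median size of a barrier's move and 0.1 kcal/mol that of a gap's; eight of ten gaps move by 0.4 kcal/mol or less; 45 of the pairs have a gap that is called in the gas phase: in the conductor-like model of toluene the order is kept in 42 of these, turned round in none and too close to call in 3; this pair is among those counted.

Where a further pair of the class comes in, the gap in the conductor-like model of toluene is estimated as the gap in the gas phase, plus or minus 0.4 kcal/mol in eight cases of ten; the barriers themselves move no further in this class: 0.1 kcal/mol in the median against 0.1 kcal/mol; the 0.4 kcal/mol comes from the spread of the gaps' moves and says nothing of the error of the continuum model.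

This pair's own move of the gap, 0.9 kcal/mol, lies beyond the 0.4 kcal/mol that covers eight cases of ten; the pair's order, called in the gas phase, comes too close to call in the conductor-like model of toluene.

How often such an estimate holds was counted on some computed cases of the class; for further cases it may hold less often.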